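Two bonds have to be made in `COC(=O)C[C:5]#[N+:9][S-:7].CCS[CH:3]=[CH2:8]>>CCS[C@@H:3]1[C:5](CC(=O)OC)=[N:9][S:7][CH2:8]1`: C5-C3 and S7-C8. Nothing is cut outright. Look at the bonds that stay: C5-N9 drops to a double bond, and C3-C8 drops to a single bond. The step drawn here, read from left to right, is a 1,3-dipolar cycloaddition of a nitrile sulfide to an alkene.

Take the two partners one at a time. One is `COC(=O)C[C:5]#[N+:9][S-:7]`, and you read it from the right: S7 carries the formal negative charge, N9 carries the formal positive charge, and N9 is triply bonded to C5. What hangs on C5? A methylene group that leads to the ester group. The other partner is `[CH2:8]=[CH:3]SCC`, with a carbon-carbon double bond between C3 and C8. Which end carries the substituent? C3 does: the ethylthio group stands on it, and C8 is a methylene end.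

Now count the ring. The product `CCS[C@H:3]1[CH2:8][S:7][N:9]=[C:5]1CC(=O)OC` has a five-membered ring. Walking round it, you pass C3, C5, N9, S7 and C8, and then you are back at C3. The ethylthio group stays on C3, and the arm with the ester group stays on C5. N9 and S7 stay bonded to each other.

You need two conventions for the walk along the path. Energies are given in electronic energy at B3LYP-D3(BJ)/def2-SVP in the gas phase, unless something else is named, and a barrier is counted from the complex of the two partners. By bond order is meant the Wiberg bond order in the IAO basis.

Several things are open now, and you take them in turn, from the reactant end to the product end. How many stages does the path have? The path has a single stage. Where does the transition state lie? The transition state comes at 36% of the stretch of the path in which the bonds change. And how far on is that saddle point? Judged by how far the bond changes have come, the transition state is early.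

Now put your finger on C5 and C3, then on S7 and C8. 36% into the stretch of the path in which the bonds change, the electronic energy at B3LYP-D3(BJ)/def2-SVP in the gas phase stands at 12.8 kcal/mol above the complex of the two partners; C5-C3 is 2.20 Å long (bond order 0.31), S7-C8 is 2.70 Å long (0.29). How high is the climb? The calculation gives a 12.8 kcal/mol barrier in electronic energy above the complex of the two partners at B3LYP-D3(BJ)/def2-SVP in the gas phase. Beside it stands a 16.3 kcal/mol barrier in electronic energy above the complex of the two partners at ωB97M-V/def2-TZVP//B3LYP-D3(BJ)/def2-SVP in the gas phase.

Go on along the path and stay with C5-C3 and S7-C8. 99% into the stretch of the path in which the bonds change, the electronic energy at B3LYP-D3(BJ)/def2-SVP in the gas phase stands at 24.4 kcal/mol below the complex of the two partners; C5-C3 is 1.54 Å long (bond order 0.97), S7-C8 is 2.13 Å long (0.88). The point at 99% of that stretch is not the path's end: its energy stands 12.5 kcal/mol above the minimum at the product end of the path. For the step as drawn, the calculation finds a -36.9 kcal/mol reaction energy in electronic energy between the minima at the two ends of the path at B3LYP-D3(BJ)/def2-SVP in the gas phase. On the same geometries the more reliable ωB97M-V/def2-TZVP puts this step's reaction energy about 6 kcal/mol lower than B3LYP-D3(BJ)/def2-SVP does, which would make it about -43 kcal/mol.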